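Which bonds have to be made and broken here? Read them off the reaction as drawn: `N#C[C:8]1=[CH:10][CH2:1][S:9](=O)(=O)[CH2:3][CH:5]=[CH:4]1>>N#C/[C:8]([CH:10]=[CH2:1])=[CH:4]/[CH:5]=[CH2:3].O=[S:9]=O`. Nothing new joins two atoms that were apart. Two bonds break, C1-S9 and C3-S9, and S9 leaves with its two oxygens. The ring as drawn has seven atoms, with S9 between C1 and C3 and the cyano group on C8, so once S9 is gone you hold an open chain of six carbons. Now read along that chain: C1-C10, C8-C4 and C5-C3 each rise to a double bond, while C10-C8 and C4-C5 each drop to a single bond.

As drawn, from left to right, this step is a cheletropic loss of sulfur dioxide from a 2,7-dihydrothiepine 1,1-dioxide to a hexa-1,3,5-triene whose middle double bond is cis along the chain.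

Two questions stay open. How high is the saddle point between these two sides? And what energy separates the sides themselves? You also want to know how much each answer depends on the level. The saddle point and the minima on both sides were optimised at B3LYP-D3(BJ)/def2-SVP, and every other level you meet here is a single point on those geometries.

What follows is electronic energy at B3LYP-D3(BJ)/def2-SVP in the gas phase wherever nothing else is named, with each barrier counted from the reactant at its lowest located minimum. The calculation gives a barrier of 20.1 kcal/mol in electronic energy above the reactant at its lowest located minimum at B3LYP-D3(BJ)/def2-SVP in the gas phase. For the two sides you get an 8.8 kcal/mol reaction energy in electronic energy between the separate, relaxed molecules of the two sides at B3LYP-D3(BJ)/def2-SVP in the gas phase.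

Now keep those geometries and change the level, one functional after another, and within a functional one basis set after another. What does the second functional make of this saddle point? You read off a barrier of 32.0 kcal/mol in electronic energy above the reactant at its lowest located minimum at M06-2X/6-31G(d)//B3LYP-D3(BJ)/def2-SVP in the gas phase, and for the two sides a 16.5 kcal/mol reaction energy in electronic energy between the separate, relaxed molecules of the two sides at M06-2X/6-31G(d)//B3LYP-D3(BJ)/def2-SVP in the gas phase. Going from B3LYP-D3(BJ)/def2-SVP to M06-2X/6-31G(d)//B3LYP-D3(BJ)/def2-SVP, in electronic energy in the gas phase, raises the barrier, counted from the reactant at its lowest located minimum, by 11.9 kcal/mol.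

Stay with that functional and take its second basis set. What happens to the same two numbers? Here you have a barrier of 34.0 kcal/mol in electronic energy above the reactant at its lowest located minimum at M06-2X/def2-TZVP//B3LYP-D3(BJ)/def2-SVP in the gas phase, beside a 16.9 kcal/mol reaction energy in electronic energy between the separate, relaxed molecules of the two sides at M06-2X/def2-TZVP//B3LYP-D3(BJ)/def2-SVP in the gas phase. Going from B3LYP-D3(BJ)/def2-SVP to M06-2X/def2-TZVP//B3LYP-D3(BJ)/def2-SVP, in electronic energy in the gas phase, raises the barrier, counted from the reactant at its lowest located minimum, by 13.9 kcal/mol.

A third functional comes next, with the basis set that the geometries were optimised with. How does the saddle point look there? The single point delivers a barrier of 28.8 kcal/mol in electronic energy above the reactant at its lowest located minimum at PBE0-D3(BJ)/def2-SVP//B3LYP-D3(BJ)/def2-SVP in the gas phase and a 19.9 kcal/mol reaction energy in electronic energy between the separate, relaxed molecules of the two sides at PBE0-D3(BJ)/def2-SVP//B3LYP-D3(BJ)/def2-SVP in the gas phase. Going from B3LYP-D3(BJ)/def2-SVP to PBE0-D3(BJ)/def2-SVP//B3LYP-D3(BJ)/def2-SVP, in electronic energy in the gas phase, raises the barrier, counted from the reactant at its lowest located minimum, by 8.7 kcal/mol.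

Give this third functional its second basis set. Does the reaction energy stay where it was? The calculation now has a barrier of 34.0 kcal/mol in electronic energy above the reactant at its lowest located minimum at PBE0-D3(BJ)/def2-TZVP//B3LYP-D3(BJ)/def2-SVP in the gas phase, with a 24.1 kcal/mol reaction energy in electronic energy between the separate, relaxed molecules of the two sides at PBE0-D3(BJ)/def2-TZVP//B3LYP-D3(BJ)/def2-SVP in the gas phase. Going from B3LYP-D3(BJ)/def2-SVP to PBE0-D3(BJ)/def2-TZVP//B3LYP-D3(BJ)/def2-SVP, in electronic energy in the gas phase, raises the barrier, counted from the reactant at its lowest located minimum, by 13.9 kcal/mol.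

One level remains, with a fourth functional. What does it say of the saddle point and of the two sides? Its single point carries a barrier of 36.9 kcal/mol in electronic energy above the reactant at its lowest located minimum at ωB97M-V/def2-TZVP//B3LYP-D3(BJ)/def2-SVP in the gas phase and a 17.0 kcal/mol reaction energy in electronic energy between the separate, relaxed molecules of the two sides at ωB97M-V/def2-TZVP//B3LYP-D3(BJ)/def2-SVP in the gas phase. Going from B3LYP-D3(BJ)/def2-SVP to ωB97M-V/def2-TZVP//B3LYP-D3(BJ)/def2-SVP, in electronic energy in the gas phase, raises the barrier, counted from the reactant at its lowest located minimum, by 16.8 kcal/mol.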